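How high is the barrier of this step, when one saddle point can be quoted as several different numbers?

Start with what the drawing shows in `CC(C)(C)[CH:1]=[N+:4]=[N-:7].c1cc([C:2]#[CH:6])ccn1>>CC(C)(C)[C@@H:1]1[N:4]=[N:7][C:2](c2ccncc2)=[CH:6]1`: a tert-butyl group sits on the diazo carbon C1, a pyridine ring sits on the alkyne carbon C2, and C6, the other end of the triple bond, carries a hydrogen. Two bonds form, C1-C6 and N7-C2, and the product holds a ring of five atoms. C1-N4 drops to a single bond, and the triple bond C6-C2 becomes a double bond.

The step drawn here, read from left to right, is a 1,3-dipolar cycloaddition of a diazo compound to an alkyne.

A forecaster looking only at these structures would begin with the orbitals. The forecaster reasoned that the tert-butyl group on C1 should act as a donor and raise the filled orbital of the dipole. It reasoned that the pyridine ring should lower the empty orbital of the alkyne. The forecaster concluded that both effects should bring the barrier below that of the unsubstituted pair. The forecaster argued that trading two pi bonds for two sigma bonds should release energy. It expected lost conjugation of the pyridine ring with the triple bond to give some of that back, but that premise is mistaken: the pyridine ring stays conjugated with the C6-C2 double bond in the product.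

One convention comes first: unless the sentence names something else, read every energy as electronic energy at ωB97M-V/def2-TZVP on geometries from B3LYP-D3(BJ)/def2-SVP in the gas phase and every barrier as measured from the separated molecules. The calculation finds a 12.0 kcal/mol barrier above the separated molecules, in electronic energy at ωB97M-V/def2-TZVP//B3LYP-D3(BJ)/def2-SVP in the gas phase. The blind forecast of 13.0 kcal/mol for the barrier in electronic energy above the separated molecules at ωB97M-V/def2-TZVP//B3LYP-D3(BJ)/def2-SVP in the gas phase was 1.0 kcal/mol too high, which counts as a hit.

Now go through the kinds of energy, one at a time. Zero-point energy is the vibrational energy that a molecule retains even in its lowest state. With that term the step has a 12.9 kcal/mol barrier above the separated molecules, in electronic energy with zero-point energy at ωB97M-V/def2-TZVP//B3LYP-D3(BJ)/def2-SVP in the gas phase. Enthalpy comes next, with a 12.6 kcal/mol barrier above the separated molecules, in enthalpy at ωB97M-V/def2-TZVP//B3LYP-D3(BJ)/def2-SVP in the gas phase. Free energy is the next kind, and there the step has a 25.0 kcal/mol barrier above the separated molecules, in free energy (harmonic, 1 atm) at ωB97M-V/def2-TZVP//B3LYP-D3(BJ)/def2-SVP in the gas phase. The treatment of the low modes brings a 26.1 kcal/mol barrier above the separated molecules, in free energy (low modes after Grimme, 1 atm) at ωB97M-V/def2-TZVP//B3LYP-D3(BJ)/def2-SVP in the gas phase.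

Now keep the structures and change the method. On the geometries optimised at B3LYP-D3(BJ)/def2-SVP, the saddle point's and those of the minima on both sides, the barrier in electronic energy above the separated molecules in the gas phase comes to 8.0 kcal/mol at B3LYP-D3(BJ)/def2-SVP, 10.3 kcal/mol at M06-2X/6-31G(d), 11.1 kcal/mol at ωB97X-D/def2-SVP, 13.3 kcal/mol at ωB97X-D/def2-TZVP and 12.0 kcal/mol at ωB97M-V/def2-TZVP.

Continuum solvent comes last: at B3LYP-D3(BJ)/def2-SVP, in electronic energy, the SMD (solvation model based on density) continuum model of acetonitrile in place of the gas phase moves the barrier, counted from the separated molecules, by 1.0 kcal/mol: the two values count as about the same.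

That leaves where the step leads. The path shows a -55.2 kcal/mol reaction energy between the minima at the two ends of the path, in electronic energy at ωB97M-V/def2-TZVP//B3LYP-D3(BJ)/def2-SVP in the gas phase. The step has a -60.7 kcal/mol reaction energy between the separate, relaxed molecules of the two sides, in electronic energy at ωB97M-V/def2-TZVP//B3LYP-D3(BJ)/def2-SVP in the gas phase. The blind forecast of -46.0 kcal/mol for the reaction energy in electronic energy between the separate, relaxed molecules of the two sides at ωB97M-V/def2-TZVP//B3LYP-D3(BJ)/def2-SVP in the gas phase was 14.7 kcal/mol too high.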